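The forecaster could see the structures, the bonds that change, the level and the medium; it could see no number of the calculation. The step as drawn is `C[C:9](=O)[O:2]/[CH:3]=[CH:6]\[CH:8]=[N:7]\C1CCCC1>>C[C:9](=O)[N:7](C1CCCC1)/[CH:8]=[CH:6]\[CH:3]=[O:2]`. The step drawn here, read from left to right, is a 1,5-shift of an acyl group from oxygen to nitrogen.

The drawing shows the acetyl carbon C9 bonded to O2 and O2 bonded to C3. The chain C3, C6, C8 ends in N7, which carries the cyclopentyl ring. N7-C9 forms and O2-C9 breaks. Along the chain, C3-O2 rises to a double bond, C6-C3 drops to a single bond, C8-C6 rises to a double bond and N7-C8 drops to a single bond. Three things have to be known: how high the barrier is, how long the two bonds are at the transition state, and where on the path that state lies.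

The forecaster reasoned that N7 would attack C9 while O2 released it, in one cyclic motion through C9, O2, C3, C6, C8 and N7. It thought the electrons would reorganise along the chain. It argued that a new amide and a new aldehyde group would give the step a strong pull toward the product. It assumed that the barrier would be that of a single cyclic passage. The forecaster pictured an N7-C9 bond that would still be long and an O2-C9 bond that would be stretched and only partly broken. The forecaster concluded that the transition state should be central.

Before any energy can be weighed, its terms must be fixed. The level is M06-2X/def2-TZVP//B3LYP-D3(BJ)/def2-SVP in the gas phase and the energies are given in electronic energy, unless something else is named; a barrier is counted from the minimum at the reactant end of the path. How do the two ends of the path compare? The step comes with a reaction energy of -4.7 kcal/mol in electronic energy between the minima at the two ends of the path at M06-2X/def2-TZVP//B3LYP-D3(BJ)/def2-SVP in the gas phase. How high is the barrier, and how much does the answer move with the method? The barrier in electronic energy above the minimum at the reactant end of the path in the gas phase, always with the saddle point and the minima on both sides as optimised at B3LYP-D3(BJ)/def2-SVP, comes to 8.0 kcal/mol at B3LYP-D3(BJ)/def2-SVP, 6.6 kcal/mol at PBE0-D3(BJ)/def2-SVP, 8.9 kcal/mol at ωB97X-D/def2-SVP, 10.0 kcal/mol at ωB97X-D/def2-TZVP and 10.7 kcal/mol at M06-2X/def2-TZVP. The blind forecast of 24.0 kcal/mol for the barrier in electronic energy above the minimum at the reactant end of the path at M06-2X/def2-TZVP//B3LYP-D3(BJ)/def2-SVP in the gas phase lies 13.3 kcal/mol over the calculated value.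

Now the geometry, beginning with the bond that must go. The ester linkage starts out with an O2-C9 distance of 1.38 Å at the reactant end of the path. The saddle point shows an O2-C9 distance of 1.56 Å at the transition state. The forecast of 1.85 Å for O2-C9 is 0.29 Å longer than the calculated value. Where does the new bond have to arrive? The path closes with an N7-C9 distance of 1.42 Å at the product end of the path. On the way there, the saddle point shows an N7-C9 distance of 1.86 Å at the transition state. The forecast of 1.95 Å for N7-C9 is 0.09 Å longer than the calculated value and counts as a hit.

Lengths alone leave open where the saddle point lies, so the bond orders have to be consulted. Charges are IAO charges and bond orders are Wiberg bond orders in the IAO basis, at B3LYP-D3(BJ)/def2-SVP. The saddle point carries a bond order of 0.46 for N7-C9 at the transition state and a bond order of 0.67 for O2-C9. Along the chain stand a bond order of 1.22 for C8-C6 and a bond order of 1.56 for C6-C3. At the two ends of the chain stand a bond order of 1.26 for C3-O2 and a bond order of 1.66 for N7-C8. What of the atoms of the new bond? N7 begins with a charge of -0.28 e on N7 at the reactant end of the path, and then comes a charge of -0.18 e on N7 at the transition state. C9 begins with a charge of 0.54 e on C9 at the reactant end of the path, and then comes a charge of 0.51 e on C9 at the transition state. How far have the two bonds travelled? N7-C9 has made 42% of its change in bond order, and O2-C9 has made 32% of its change in bond order. The two forming and breaking bonds have made 37% of their change in bond order on average. The blind forecast that the transition state would be central does not hold: the saddle point is early.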